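The step runs `C[C:3](C)=[S+:7][O-:6].O=[N+]([O-])c1cccc([C:2]#[CH:4])c1>>C[C:3]1(C)[S:7][O:6][CH:4]=[C:2]1c1cccc([N+](=O)[O-])c1`. On the left, C3 carries two methyl groups and is joined by a double bond to S7; S7 in turn carries O6, and the drawing puts a formal plus charge on S7 and a formal minus charge on O6. In the partner, C2 and C4 are the two ends of a triple bond. C2 bears the benzene ring, which has its nitro group in the meta position to the alkyne, and C4 bears a single hydrogen.

As drawn, from left to right, this step is a 1,3-dipolar cycloaddition of a sulfine (a thiocarbonyl oxide) to an alkyne.

On the right, C3 is bonded to its two methyl groups, to S7 and to C2; O6 is bonded to S7 and to C4; and C4 keeps its hydrogen. S7 itself gains no new partner: it stays bonded to C3 and O6. The drawn product holds a five-membered ring and no formal charge on S7 or O6. The nitro group and the benzene ring are the same on both sides of the arrow. C3-C2 and O6-C4 are the new bonds. Read across the arrow, C3 pairs with C2 and O6 pairs with C4, which puts the carbon with the benzene ring next to the carbon with the two methyl groups, and the carbon with the hydrogen next to oxygen. C3-S7 drops to a single bond. C2-C4 is drawn triple on the left and double on the right.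

Distances and energies lie beyond the drawing and come from the calculation. Unless something else is named, an energy here is an electronic energy at B3LYP-D3(BJ)/def2-SVP in the gas phase, and a barrier is counted from the complex of the two partners. By bond order is meant the Wiberg bond order in the IAO basis. The atoms to watch are C3 and C2, and O6 and C4, the pairs that the new bonds join. 2% into the stretch of the path in which the bonds change, the electronic energy at B3LYP-D3(BJ)/def2-SVP in the gas phase stands at 9.6 kcal/mol above the complex of the two partners; C3-C2 is 2.85 Å long (bond order 0.04), O6-C4 is 2.33 Å long (0.09).

Where on this stretch does the transition state lie? The transition state comes at 35% of the stretch of the path in which the bonds change. Judged by how far the bond changes have come, the transition state is early.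

How high is that transition state? The calculation finds a barrier of 20.2 kcal/mol in electronic energy above the complex of the two partners at B3LYP-D3(BJ)/def2-SVP in the gas phase. Beside it stands a barrier of 29.2 kcal/mol in electronic energy above the complex of the two partners at ωB97M-V/def2-TZVP//B3LYP-D3(BJ)/def2-SVP in the gas phase.

Along the path the bonds change in one stage.

How long are C3-C2 and O6-C4 on the other side of the transition state? 99% into the stretch of the path in which the bonds change, the electronic energy at B3LYP-D3(BJ)/def2-SVP in the gas phase stands at 34.5 kcal/mol below the complex of the two partners; C3-C2 is 1.62 Å long (bond order 0.92), O6-C4 is 1.37 Å long (1.06). The point at 99% of that stretch is not the path's end: its energy stands 14.5 kcal/mol above the minimum at the product end of the path. The step has a reaction energy in electronic energy between the minima at the two ends of the path at B3LYP-D3(BJ)/def2-SVP in the gas phase that comes to -49.0 kcal/mol. A basis as small as def2-SVP describes oxidised sulfur poorly. B3LYP-D3(BJ)/def2-SVP puts this step's reaction energy too low: on the same geometries ωB97M-V/def2-TZVP gives -39.7 kcal/mol.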